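The nitrone `C/[CH:4]=[N+:3](/C)[O-:5]` carries a methyl group on C4 and a second methyl group on N3, and O5 stands on N3 with a formal negative charge against the formal positive charge of N3. The alkene `CO/[CH:7]=[CH:8]/C` has a methoxy group on C7 and a methyl group on C8, drawn trans across the C7-C8 double bond. Any addition of the two molecules joins C4 and O5 to the two alkene carbons and closes a five-membered ring, and the two ends can pair in two ways. One pairing forms C4-C8 and O5-C7, as in `C/[CH:4]=[N+:3](/C)[O-:5].CO/[CH:7]=[CH:8]/C>>CO[C@@H:7]1[O:5][N:3](C)[C@H:4](C)[C@H:8]1C`. The other forms C4-C7 and O5-C8, as in `C/[CH:4]=[N+:3](/C)[O-:5].CO/[CH:7]=[CH:8]/C>>CO[C@H:7]1[C@@H:4](C)[N:3](C)[O:5][C@@H:8]1C`. In both, C4-N3 drops to a single bond and the alkene bond C7-C8 drops to a single bond. Where C4-C8 forms, the methyl-bearing alkene carbon lands at the nitrone carbon, and these paths go by the name methyl-bearing carbon at carbon. Where O5-C8 forms, it lands at the nitrone oxygen, and these paths go by the name methyl-bearing carbon at oxygen. Each pairing has an endo and an exo path, named by the methyl group of the alkene, and the two share the same bonds.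

The forecaster reasoned that the methoxy group would donate strongly into the alkene. It reasoned that C8 would then be the electron-rich end and C7 the site best matched with O5. The forecaster argued that this pairing would put two oxygen atoms on one carbon and stabilize the ring. The reversed pairing was expected to be a mismatch in polarity. The forecaster reasoned that an endo approach would push the alkene groups toward the two methyl groups of the nitrone. It thought that an exo approach would relieve this. The expected order was exo then endo in the methyl-bearing carbon at carbon pairing, then exo then endo in the methyl-bearing carbon at oxygen pairing.

The level is ωB97M-V/def2-TZVP//B3LYP-D3(BJ)/def2-SVP in the gas phase, the energies are given in electronic energy and a barrier is counted from the separated molecules, unless something else is named. The blind forecast that the barriers would rise in the order the exo methyl-bearing carbon at carbon path, the endo methyl-bearing carbon at carbon path, the exo methyl-bearing carbon at oxygen path and the endo methyl-bearing carbon at oxygen path does not hold: in rising order of the barrier in electronic energy above the separated molecules at ωB97M-V/def2-TZVP//B3LYP-D3(BJ)/def2-SVP in the gas phase: the endo methyl-bearing carbon at carbon path, 14.9 kcal/mol; the exo methyl-bearing carbon at carbon path, 17.6 kcal/mol; the exo methyl-bearing carbon at oxygen path, 18.7 kcal/mol; the endo methyl-bearing carbon at oxygen path, 25.0 kcal/mol. The series spans a range of 10.1 kcal/mol between the lowest and the highest value of the barrier in electronic energy above the separated molecules at ωB97M-V/def2-TZVP//B3LYP-D3(BJ)/def2-SVP in the gas phase in the series. Within the pairing that forms C4-C8, the barrier in electronic energy above the separated molecules at ωB97M-V/def2-TZVP//B3LYP-D3(BJ)/def2-SVP in the gas phase of the endo methyl-bearing carbon at carbon path lies 2.7 kcal/mol below that of the exo methyl-bearing carbon at carbon path. The endo methyl-bearing carbon at carbon path is favoured over the exo methyl-bearing carbon at carbon path, of the paths computed. Set beside the exo path of the other pairing, the barrier in electronic energy above the separated molecules at ωB97M-V/def2-TZVP//B3LYP-D3(BJ)/def2-SVP in the gas phase of the endo methyl-bearing carbon at carbon path lies 3.8 kcal/mol below that of the exo methyl-bearing carbon at oxygen path.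

At each transition state the reacting atoms form a ring of five atoms. By bond order is meant the Wiberg bond order in the IAO basis, by charge the IAO charge, at B3LYP-D3(BJ)/def2-SVP. In the calculation, the two new bonds of the endo path show lengths of 2.12 Å for C4-C8 and 2.21 Å for O5-C7 at the transition state of the endo methyl-bearing carbon at carbon path; the transition state of the endo methyl-bearing carbon at carbon path is early. The exo path of that pairing comes to lengths of 2.18 Å for C4-C8 and 2.19 Å for O5-C7 at the transition state of the exo methyl-bearing carbon at carbon path; the transition state of the exo methyl-bearing carbon at carbon path is early. In the other pairing, the exo path has lengths of 2.11 Å for C4-C7 and 2.16 Å for O5-C8 at the transition state of the exo methyl-bearing carbon at oxygen path; the transition state of the exo methyl-bearing carbon at oxygen path is early. Its endo path has lengths of 2.17 Å for C4-C7 and 2.05 Å for O5-C8 at the transition state of the endo methyl-bearing carbon at oxygen path; the transition state of the endo methyl-bearing carbon at oxygen path is central.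

Now the charges. On the alkene carbons the optimised structures carry a charge of -0.20 e on C8 at the transition state of the endo methyl-bearing carbon at carbon path and a charge of 0.11 e on C7. The other pairing, in its endo path, carries a charge of 0.00 e on C7 at the transition state of the endo methyl-bearing carbon at oxygen path and a charge of -0.10 e on C8. For the nitrone oxygen, in rising order of the charge on O5 at the transition state: the endo methyl-bearing carbon at carbon path, -0.51 e, and the exo methyl-bearing carbon at carbon path, -0.49 e, about the same; the exo methyl-bearing carbon at oxygen path, -0.45 e, and the endo methyl-bearing carbon at oxygen path, -0.43 e, about the same. Does the charge on O5 go along with the barrier here?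

Among the four paths, in every pair that differs in both, the lower barrier in electronic energy above the separated molecules at ωB97M-V/def2-TZVP//B3LYP-D3(BJ)/def2-SVP in the gas phase goes with the more negative charge on O5 at the transition state; in two further pairs the barrier differs though that charge does not.

Next come the reaction energies of the four paths. In rising order of the reaction energy in electronic energy between the separate, relaxed molecules of the two sides at ωB97M-V/def2-TZVP//B3LYP-D3(BJ)/def2-SVP in the gas phase: the endo methyl-bearing carbon at carbon path, -37.5 kcal/mol, and the exo methyl-bearing carbon at carbon path, -36.6 kcal/mol, about the same; the exo methyl-bearing carbon at oxygen path, -31.2 kcal/mol; the endo methyl-bearing carbon at oxygen path, -28.8 kcal/mol. Does the reaction energy go along with the barrier here?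

Among the four paths, in every pair that differs in both, the lower barrier in electronic energy above the separated molecules at ωB97M-V/def2-TZVP//B3LYP-D3(BJ)/def2-SVP in the gas phase goes with the lower reaction energy between the separate, relaxed molecules of the two sides; in one further pair the barrier differs though the reaction energy does not.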